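`C[N+:6](C)([O-:4])[CH2:1][C:3]#[C:5]c1ccccc1`

A: The bonds at stake are C5-O4 and C1-N6, and the parent case is `C[N+:6](C)([O-:4])[CH2:1][C:3]#[C:5]c1ccccc1>>C[N:6](C)[O:4][C:5](c1ccccc1)=[C:3]=[CH2:1]`. C5-O4 forms and C1-N6 breaks.

B: Read me the reactant, atom by atom.

A: In `C[N+:6](C)([O-:4])[CH2:1][C:3]#[C:5]c1ccccc1` the nitrogen N6 carries a formal plus charge. It holds two methyl groups, the oxygen O4 with its formal minus charge, and the methylene carbon C1. C1 is joined to C3, C3 is joined to C5 by a triple bond, and C5 carries the phenyl group.

B: And the product?

A: In `[CH2:1]=[C:3]=[C:5]([O:4][N:6](C)C)c1ccccc1` O4 is bonded to N6 and to C5, and the nitrogen has lost its formal charge. The two methyl groups remain on N6, and C5 keeps its phenyl group. C1 is now a terminal methylene carbon. C3-C1, single as drawn in the reactant, rises to a double bond. C5-C3, triple as drawn in the reactant, is double as drawn in the product.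

B: So the nitrogen and the oxygen are bonded to each other in both drawings, N6 lets go of C1 at one end of the three-carbon chain, and O4 takes hold of C5 at the other?

A: Yes, as drawn. The drawing alone gives no timing for those events.

B: What varies from member to member?

A: Only the group on C5. Beside the phenyl member stand `Cc1ccc(C#CC[N+](C)(C)[O-])cc1`, the 4-methylphenyl member, `COc1cccc(C#CC[N+](C)(C)[O-])c1`, the 3-methoxyphenyl member, and `C[N+](C)([O-])CC#Cc1ccc(C#N)cc1`, the 4-cyanophenyl member. Their products are `C=C=C(ON(C)C)c1ccc(C)cc1`, `C=C=C(ON(C)C)c1cccc(OC)c1` and `C=C=C(ON(C)C)c1ccc(C#N)cc1`.

B: Where does the extra group stand in each?

A: On the ring bonded to C5, and never on a reacting atom. The methyl group of the 4-methylphenyl member and the cyano group of the 4-cyanophenyl member stand para to C5. The methoxy group of the 3-methoxyphenyl member stands meta to C5. The phenyl member has no extra group on its ring. That gives three kinds of member as drawn: bare ring, para group, meta group.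

B: Does any member differ in the atoms that react?

A: No. In every member C5 is a triply bonded carbon attached to a ring carbon, and C1 is a methylene carbon attached to N6. The 3-methoxyphenyl member has another oxygen, in the methoxy group, and the label O4 stays with the oxygen on N6. The 4-cyanophenyl member has another nitrogen, in the cyano group, and the label N6 stays with the nitrogen that bears the two methyl groups.

B: Does any ring bond change in the drawings?

A: None does. Each ring and each group on it appears in the product as it was in the reactant.

B: Then three questions. How high is the barrier in each member? Which other quantity changes from member to member along with it? And what does the group on the ring do at the reacting atoms?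

A: For the energies, unless something else is named, an energy here is an electronic energy at ωB97M-V/def2-TZVP on geometries from B3LYP-D3(BJ)/def2-SVP in the gas phase, and a barrier is counted from the reactant at its lowest located minimum. In rising order of the barrier in electronic energy above the reactant at its lowest located minimum at ωB97M-V/def2-TZVP//B3LYP-D3(BJ)/def2-SVP in the gas phase: the 4-cyanophenyl member, 20.0 kcal/mol; the 3-methoxyphenyl member, 22.8 kcal/mol, and the phenyl member, 23.1 kcal/mol, and the 4-methylphenyl member, 23.5 kcal/mol, about the same.

B: How wide is the whole span?

A: The series spans a range of 3.5 kcal/mol between the lowest and the highest value of the barrier in electronic energy above the reactant at its lowest located minimum at ωB97M-V/def2-TZVP//B3LYP-D3(BJ)/def2-SVP in the gas phase in the series.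

B: Take one other quantity at a time, beginning with the reaction energy. What do the same four members give there?

A: In rising order of the reaction energy in electronic energy between the reactant and the product, each at its lowest located minimum at ωB97M-V/def2-TZVP//B3LYP-D3(BJ)/def2-SVP in the gas phase: the 4-cyanophenyl member, -14.9 kcal/mol; the 3-methoxyphenyl member, -12.9 kcal/mol, and the phenyl member, -12.8 kcal/mol, and the 4-methylphenyl member, -12.5 kcal/mol, about the same.

B: Now the saddle point itself.

A: A word on terms for this part: charges are IAO charges and bond orders are Wiberg bond orders in the IAO basis, at B3LYP-D3(BJ)/def2-SVP. As to the place on the path, the transition state is early in all four members.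

B: How long is the breaking bond, C1-N6, in each member at that point?

A: In rising order of the length of C1-N6 at the transition state: the 4-cyanophenyl member, 1.98 Å; the phenyl member, 2.03 Å, and the 4-methylphenyl member, 2.04 Å, and the 3-methoxyphenyl member, 2.05 Å, about the same.

B: And the other bond, C5-O4?

A: The optimised structures have C5-O4 at 2.16 Å at the transition state of the phenyl member and C5-O4 at 2.16 Å at the transition state of the 4-methylphenyl member. Next come C5-O4 at 2.14 Å at the transition state of the 3-methoxyphenyl member and C5-O4 at 2.17 Å at the transition state of the 4-cyanophenyl member.

B: For the phenyl, 4-methylphenyl and 3-methoxyphenyl members, which of the two bonds has come further?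

A: At the transition state of the phenyl member, C5-O4 is less advanced than C1-N6. C1-N6 is further along than C5-O4 at the transition state of the 4-methylphenyl member, and C1-N6 is further along than C5-O4 at the transition state of the 3-methoxyphenyl member.

B: One quantity remains, the charge on the oxygen that is on its way to C5. What does each member have there?

A: The calculation finds -0.49 e on O4 at the transition state of the phenyl member and -0.49 e on O4 at the transition state of the 4-methylphenyl member. Beside these stand -0.49 e on O4 at the transition state of the 3-methoxyphenyl member and -0.50 e on O4 at the transition state of the 4-cyanophenyl member.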